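`O=[C:9]=[CH:6]Cl.O=[C:4]=[CH:7]Cl`

The bonds to be made are C6-C4 and C9-C7, and the bonds to be changed are C6-C9 and C7-C4, all on the labels of `O=[C:9]=[CH:6]Cl.O=[C:4]=[CH:7]Cl>>O=[C:9]1[C@H:6](Cl)[C:4](=O)[C@@H:7]1Cl`. As drawn, from left to right, this step is a [2+2] cycloaddition of two ketenes to a cyclobutane-1,3-dione. The left-hand molecule, `O=[C:9]=[CH:6]Cl`, is chloroketene: C9 carries a double bond to oxygen and a double bond to C6, and C6 carries one chlorine and one hydrogen. The other molecule, `O=[C:4]=[CH:7]Cl`, is the same compound with different labels: C4 is its carbon with the double bond to oxygen, and C7 is its carbon with the chlorine and the hydrogen. C9 and C4 each carry two double bonds and bear neither hydrogen nor chlorine. Each new bond joins a carbon of one molecule to a carbon of the other. C6-C4 links the chlorine-bearing carbon of one molecule to the carbonyl carbon of the other, and C9-C7 makes the same kind of link in the opposite sense. C6 and C7 stay unbonded to each other, and so do C9 and C4. C6-C9 drops to a single bond. C7-C4 drops to a single bond. The oxygens on C9 and C4 keep their double bonds, and the chlorine and hydrogen atoms stay where they are. What is new in `O=[C:9]1[C@H:6](Cl)[C:4](=O)[C@@H:7]1Cl` is a four-membered carbon ring, running C9, C6, C4, C7 and closed by the two new bonds. C9 and C4 are now ring carbonyl carbons, while C6 and C7 are stereocentres with the configurations as drawn. Counted from the separated molecules; in this class two molecules meet at the saddle point; all at B3LYP-D3(BJ)/def2-SVP, geometries and harmonic frequencies too, as ideal gases at 298.15 K and 1 atm each. From electronic to Gibbs free energy a barrier adds three changes: zero-point energy, thermal enthalpy, and entropy times minus the temperature. In electronic energy 8.1 kcal/mol, in free energy 21.1 kcal/mol: this reaction's correction comes to +13.0 kcal/mol. By itself the entropy term is +12.4 kcal/mol: two molecules that moved freely are one unit at the saddle point, and that motion is now vibration. In the 99 reactions counted for this class the median correction is +13.8 kcal/mol, four in five from +12.9 kcal/mol to +14.7 kcal/mol; here it lies inside that range. Among these reactions a correction of +13.8 kcal/mol brought the electronic barrier to the one in free energy, within a margin of 0.9 kcal/mol, in at least four cases in five. For this reaction the sum is 21.9 kcal/mol, the computed barrier 21.1 kcal/mol: a gap of 0.8 kcal/mol, inside the margin.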